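Start with the forecaster's first thought, and look at what it looked at: `COC(OC)[C@@H:9]([C:2](C)=[O:1])[SiH:5](C)C>>COC(OC)/[CH:9]=[C:2](/C)[O:1][SiH:5](C)C`. As drawn, from left to right, this step is a 1,3-shift of a silyl group from carbon to oxygen. The forecaster pictured Si5 bridging C9 and O1 at once in a cyclic transition state. You can follow that on the drawing. On the left, Si5 sits on C9 and carries two methyl groups and a hydrogen. C9 also bears the dimethoxymethyl group and the carbonyl carbon C2, and C2 carries a methyl group and O1. On the right, Si5 sits on O1. Si5-O1 forms, Si5-C9 breaks, C9-C2 rises to a double bond and C2-O1 drops to a single bond.

What should such a shift cost? The forecaster reasoned that the silicon-carbon bond would have to stretch considerably to let the oxygen bind. The forecaster argued that the small groups and the hydrogen on silicon would ease the approach of the oxygen. It reasoned that the dimethoxymethyl group would help stabilize carbanionic character building on C9. The forecaster judged that the ring would cost energy all the same, and it guessed a figure for the barrier from that balance.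

And the geometry? The forecaster expected the silicon-carbon bond to be stretched well past its normal length. The forecaster reasoned that the forming silicon-oxygen bond would already be fairly short, since pentacoordinate silicon would tolerate early partial bonding. The forecaster concluded that both bonds would have progressed substantially with neither complete, and that the transition state would be central.

Turn now to the calculation. It locates a transition state with a single imaginary frequency of 361i cm-1. Si5-O1 makes up 31% of the stretching of the two forming and breaking bonds in the imaginary mode, and Si5-C9 makes up 69% of the stretching of the two forming and breaking bonds in the imaginary mode.

Take the bond that breaks. The optimised reactant has Si5-C9 measuring 1.93 Å at the reactant end of the path. Move along the path and you meet Si5-C9 measuring 2.30 Å at the transition state. The forecast of 2.35 Å for Si5-C9 is 0.05 Å longer than the calculated value and counts as a hit.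

And the bond that forms? The same structure has Si5-O1 measuring 1.97 Å. The forecast of 1.95 Å for Si5-O1 is 0.02 Å shorter than the calculated value and counts as a hit. Carried on to the finish, the step delivers Si5-O1 measuring 1.69 Å at the product end of the path.

How high is the climb, then? Unless something else is named, an energy here is a free energy (harmonic, 1 M) at ωB97M-V/def2-TZVP on geometries from B3LYP-D3(BJ)/def2-SVP in the gas phase, and a barrier is counted from the minimum at the reactant end of the path. The calculation arrives at a barrier in free energy (harmonic, 1 M) above the minimum at the reactant end of the path at ωB97M-V/def2-TZVP//B3LYP-D3(BJ)/def2-SVP in the gas phase that comes to 25.9 kcal/mol. The blind forecast of 30.0 kcal/mol for the barrier in free energy (harmonic, 1 M) above the minimum at the reactant end of the path at ωB97M-V/def2-TZVP//B3LYP-D3(BJ)/def2-SVP in the gas phase lies 4.1 kcal/mol over the calculated value. For the step from end to end you get a reaction energy in free energy (harmonic, 1 M) between the minima at the two ends of the path at ωB97M-V/def2-TZVP//B3LYP-D3(BJ)/def2-SVP in the gas phase that comes to -13.6 kcal/mol.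

Now the bonding at the top of that climb. Bond orders are Wiberg bond orders in the IAO basis and charges are IAO charges, at B3LYP-D3(BJ)/def2-SVP. The two bonds at silicon show a bond order of 0.41 for Si5-O1 at the transition state and a bond order of 0.36 for Si5-C9. Between the carbons and on to oxygen you find a bond order of 1.28 for C9-C2 and a bond order of 1.44 for C2-O1.

What about charge? Silicon starts at a charge of 0.97 e on Si5 at the reactant end of the path and stands at a charge of 1.06 e on Si5 at the transition state. Oxygen starts at a charge of -0.41 e on O1 at the reactant end of the path and stands at a charge of -0.47 e on O1 at the transition state.

How far have the two bonds come? Si5-O1 has covered 54% of the way to its product bond order, and Si5-C9 has covered 56% of the way to its product bond order. At the transition state, Si5-C9 and Si5-O1 are about equally far along. On average the two forming and breaking bonds stand at 55% of their change in bond order at the transition state, with a synchronicity of 0.98 at the transition state. The path runs in one stage.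

Where on the path does this transition state stand? The blind forecast that the transition state would be central holds: this is a central transition state.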